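Begin with me at the reactant end of the path, where every bond still stands as drawn on the left of this scheme: `Cl[C:2]#[N+:3][N-:1]c1ccccc1.CC(=O)O[CH:8]=[CH2:7]>>CC(=O)O[C@@H:8]1[C:2](Cl)=[N:3][N:1](c2ccccc2)[CH2:7]1`. Take the left-hand molecule and walk along its chain. You meet C2, which carries the chlorine, then N3, then N1, which carries the phenyl ring. C2 and N3 are joined by a triple bond, N3 has a formal plus charge, and N1 has a formal minus charge. Now take the partner. C8 and C7 are joined by a double bond, C8 carries the oxygen of the ester group, and C7 is a bare methylene end.

As drawn, from left to right, this step is a 1,3-dipolar cycloaddition of a nitrile imine to an alkene.

What must you change to get from left to right? Two bonds form, C2-C8 and N1-C7. On the right, you can count C2, N3, N1, C7 and C8 around a five-membered ring. C2 keeps its chlorine, N1 keeps its phenyl ring, and C8 keeps its ester group. C2-N3 is drawn as a double bond on the right, and C8-C7 drops to a single bond.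

Before we walk the path, two conventions. For the energies, unless something else is named, barriers are counted from the complex of the two partners and given in electronic energy, in the gas phase, at B3LYP-D3(BJ)/def2-SVP. For the bonds, by bond order is meant the Wiberg bond order in the IAO basis.

Where does the transition state lie? The transition state lies at 35% of the stretch of the path in which the bonds change.

How high is it? The saddle point comes out with a barrier of 6.9 kcal/mol above the complex of the two partners, in electronic energy at B3LYP-D3(BJ)/def2-SVP in the gas phase. Right beside it stands a barrier of 9.2 kcal/mol above the complex of the two partners, in electronic energy at ωB97M-V/def2-TZVP//B3LYP-D3(BJ)/def2-SVP in the gas phase.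

And how far have the bond changes come there? Judged by how far the bond changes have come at the transition state, 22% on average (under 40% early, over 60% late), the transition state is early; the per cent of the stretch says where it lies on the way, which is another measure. The path has a single stage.

Now put your finger on C2 and C8, and on N1 and C7. 51% into the stretch of the path in which the bonds change, the electronic energy at B3LYP-D3(BJ)/def2-SVP in the gas phase stands at 4.3 kcal/mol above the complex of the two partners; C2-C8 is 2.12 Å long (bond order 0.45), N1-C7 is 2.25 Å long (0.38).

Keep your eye on the same two pairs of atoms, C2 with C8 and N1 with C7. 96% into that stretch the energy stands at -39.3 kcal/mol; C2-C8 is 1.60 Å long (bond order 0.93), N1-C7 is 1.67 Å long (0.88).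

The path goes on beyond the point at 96% of that stretch: the energy there is still 22.9 kcal/mol above the minimum at the product end of the path. The step as a whole comes with a reaction energy of -62.2 kcal/mol between the minima at the two ends of the path, in electronic energy at B3LYP-D3(BJ)/def2-SVP in the gas phase.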